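`C[N@+:6](c1ccc([N+](=O)[O-])cc1)([CH2:7][C:8]#[CH:2])[O-:5]>>C[N:6](c1ccc([N+](=O)[O-])cc1)[O:5][CH:2]=[C:8]=[CH2:7]`

`C[N@@+:6](c1ccccc1)([CH2:7][C:8]#[CH:2])[O-:5]>>C[N:6](c1ccccc1)[O:5][CH:2]=[C:8]=[CH2:7]`

The pair shown is made of two reactions of a single class: each time, from left to right as drawn, a [2,3] shift of propargylamine N-oxides to O-allenyl hydroxylamines.

The 4-nitrophenyl member and the phenyl member share the same five labelled atoms, O5, N6, C7, C8 and C2, and the same methyl group on N6. On the left-hand side of each reaction stands a neutral molecule with a positive formal charge on N6 and a negative one on O5. N6 carries four substituents: O5, the methyl group, an aryl ring and the methylene carbon C7. C7 is joined by a single bond to C8, and C8 by a triple bond to the terminal carbon C2, which bears one hydrogen.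

On the right-hand side, N6 and O5 carry no formal charge and N6 has three substituents. C2-O5 is the new bond, and C7-N6 is lost. C2-C8 and C8-C7 are both drawn as double bonds there, which leaves C7 as a terminal methylene group.

The one group changed is the aryl ring on N6. The 4-nitrophenyl member has a nitro group on the ring carbon opposite the one bonded to N6, and the phenyl member has a hydrogen at that position. On the left-hand side the ring stands on N6, an atom of the bond that is lost. On the right-hand side it stands on N6 again, next to O5, which holds the new bond. The nitro group lies further off, across the ring, on each side.

Lower means further towards the negative; at 1.0 kcal/mol or less apart, two reaction energies are too close to call; either member's reaction energy is a difference between the reactant and the product, each at its lowest located minimum: right-hand side less left-hand side; only the level changes; the reaction energies stay electronic and in the gas phase; at neither level is a structure relaxed again: reactants and products stand as optimised at B3LYP-D3(BJ)/def2-SVP.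

The 4-nitrophenyl member has a reaction energy of -28.3 kcal/mol at B3LYP-D3(BJ)/def2-SVP, the phenyl member one of -25.5 kcal/mol; the difference comes to 2.8 kcal/mol, and the lower value belongs to the 4-nitrophenyl member.

Taken at ωB97M-V/def2-TZVP, the reaction energy is -20.1 kcal/mol in the 4-nitrophenyl member's case and -18.3 kcal/mol in the phenyl member's: the 4-nitrophenyl member is lower in reaction energy by 1.8 kcal/mol.

The phenyl member's reaction energy less the 4-nitrophenyl member's equals the energy of an exchange on paper, in which the phenyl member's reaction runs forwards and the 4-nitrophenyl member's backwards.

The shifts from B3LYP-D3(BJ)/def2-SVP to ωB97M-V/def2-TZVP are +8.2 kcal/mol (the 4-nitrophenyl member) and +7.2 kcal/mol (the phenyl member): the difference goes from +2.8 kcal/mol to +1.8 kcal/mol, a change of 1.0 kcal/mol.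

For this class the count runs over 46 pairs, which draw on 36 reactions: a reaction energy shifts by 6.6 kcal/mol in the median, a difference by 0.3 kcal/mol (sizes only); eight in ten differences change by 1.1 kcal/mol at most; a lower member is named at B3LYP-D3(BJ)/def2-SVP in 25 pairs; at ωB97M-V/def2-TZVP that member stays lower in 20, gives way in none, and the call is too close in 5; this pair is one of the pairs counted for the class.

On a further pair from this class, no correction is applied: the difference at B3LYP-D3(BJ)/def2-SVP is taken over at ωB97M-V/def2-TZVP, and eight times out of ten that misses by 1.1 kcal/mol or less; of the 25 ranked pairs the ranking survives in 20; a difference changes by 0.3 kcal/mol in the median, a reaction energy on its own shifts by 6.6 kcal/mol: at least twice as much; the counts compare one setting with the other and give no verdict on either level.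

Carried over unchanged, this pair's difference would be off by 1.0 kcal/mol, within the 1.1 kcal/mol allowed; the ranking is the same both times: the 4-nitrophenyl member lies lower at B3LYP-D3(BJ)/def2-SVP and at ωB97M-V/def2-TZVP.

How often such an estimate holds was counted on some computed cases of the class; for further cases it may hold less often.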